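In `CCC[C:6]1([N+:2](=[O:1])[O-:3])CCCC[CH2:7]1>>CCC[C:6]1=[CH:7]CCCC1.[N:2](=[O:1])[OH:3]`, H7-O3 forms while H7-C7 and C6-N2 break. As drawn, from left to right, this step is a five-centre loss of nitrous acid from a nitroalkane.

The ring of the reactant has six carbon atoms. C6 carries the nitro group and a propyl chain, and it has no hydrogen of its own. C7 is the ring neighbour of C6 and holds H7, while O3 is one of the two oxygen atoms on N2. H7 has to leave C7 and reach O3, and the nitrogen has to part from the ring. C7-C6 rises to a double bond in the drawn product.

Several matters remain open at this stage. How far have the breaking and forming bonds travelled at the saddle point? Does the transfer of the hydrogen run in the same motion as the loss of the nitrogen? Where between reactant and product does the saddle point lie?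

The lengths come next. The reactant has an H7-C7 distance of 1.10 Å at the reactant end of the path and a C6-N2 distance of 1.56 Å. The optimised saddle point has H7-O3 at 1.30 Å and H7-C7 at 1.34 Å and C6-N2 at 2.35 Å at the transition state. Lengths alone do not compare bonds of different kinds, and bond orders serve that purpose here. Charges are IAO charges and bond orders are Wiberg bond orders in the IAO basis, at B3LYP-D3(BJ)/def2-SVP. C6-N2 stands at 79% of its change in bond order at the transition state, and H7-C7 stands at 55% of its change in bond order. H7-O3 stands at 50% of its change in bond order. The bond order of H7-C7 at the transition state, 0.44, is larger than that of C6-N2, 0.17. The three forming and breaking bonds have made 61% of their change in bond order on average at the transition state, and this is a late transition state. The path has a single stage.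

Which atoms carry the motion across the saddle point? The calculation finds a single imaginary frequency of 1262i cm-1. H7-O3 makes up 50% of the stretching of the three forming and breaking bonds in the imaginary mode, H7-C7 makes up 50% of the stretching of the three forming and breaking bonds in the imaginary mode, and C6-N2 makes up 0% of the stretching of the three forming and breaking bonds in the imaginary mode. Along the path H7-C7 and H7-O3 change together.

What happens to the charge on the migrating hydrogen and on the nitrogen? The hydrogen carries 0.15 e on H7 at the reactant end of the path, then 0.27 e on H7 at the transition state. The nitrogen carries 0.54 e on N2 at the reactant end of the path, then 0.25 e on N2 at the transition state.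

How high is the barrier, and where does the step end? The setting, unless another is named: electronic energy, ωB97M-V/def2-TZVP//B3LYP-D3(BJ)/def2-SVP, the gas phase, with a barrier measured from the minimum at the reactant end of the path. The climb to the saddle point comes out as a 42.6 kcal/mol barrier in electronic energy above the minimum at the reactant end of the path at ωB97M-V/def2-TZVP//B3LYP-D3(BJ)/def2-SVP in the gas phase. For the far end of the step, the calculation arrives at a reaction energy that comes to 13.9 kcal/mol in electronic energy between the minima at the two ends of the path at ωB97M-V/def2-TZVP//B3LYP-D3(BJ)/def2-SVP in the gas phase.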